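One bond has to be made and two have to be broken in `c1coc([C@@:5]2([N+:9](=[O:1])[O-:7])CCCCC[CH2:8]2)c1>>[O:1]=[N:9][OH:7].c1coc([C:5]2=[CH:8]CCCCC2)c1`: H8-O7 forms, and H8-C8 and C5-N9 break. The reactant holds a seven-membered carbon ring. C5 in that ring bears both a nitro group and a furan ring, and C8 is its ring neighbour. N9 is the nitrogen of the nitro group and O7 one of its oxygens. On the right stand two separate molecules: nitrous acid, which carries the former H8 on O7, and the ring compound, which keeps the furan ring on C5. C8-C5 rises to a double bond. The step drawn here, read from left to right, is a five-centre loss of nitrous acid from a nitroalkane.

Two questions are open for this one saddle point. How high does it stand, and how far does that number differ from level to level? The saddle point and the minima on both sides were optimised at B3LYP-D3(BJ)/def2-SVP, and every other level named here is a single point on those structures. Throughout this discussion, unless something else is named, an energy here is an electronic energy at B3LYP-D3(BJ)/def2-SVP in the gas phase and a barrier is counted from the reactant at its lowest located minimum.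

The shifts come first, one level at a time. The first level to take shares the leading part of its name with the geometry's own level. With B3LYP-D3(BJ)/def2-SVP as the reference, B3LYP/6-31G(d)//B3LYP-D3(BJ)/def2-SVP moves the barrier, counted from the reactant at its lowest located minimum, by no more than 0.2 kcal/mol, in electronic energy in the gas phase: the two values count as about the same. The second carries a different name in both of its parts. With B3LYP-D3(BJ)/def2-SVP as the reference, PBE0-D3(BJ)/def2-TZVP//B3LYP-D3(BJ)/def2-SVP gives a barrier, counted from the reactant at its lowest located minimum, that is 1.9 kcal/mol higher, in electronic energy in the gas phase. The last two levels belong to one family of names, with different basis sets. For the first of this pair, with B3LYP-D3(BJ)/def2-SVP as the reference, ωB97M-V/def2-TZVP//B3LYP-D3(BJ)/def2-SVP gives a barrier, counted from the reactant at its lowest located minimum, that is 6.2 kcal/mol higher, in electronic energy in the gas phase. For the second of the pair, with B3LYP-D3(BJ)/def2-SVP as the reference, ωB97X-D/def2-SVP//B3LYP-D3(BJ)/def2-SVP gives a barrier, counted from the reactant at its lowest located minimum, that is 7.3 kcal/mol higher, in electronic energy in the gas phase.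

The barriers themselves come next, in the same order of levels, headed by the geometry's own. In the calculation, one set of structures, the saddle point and the minima on both sides as optimised at B3LYP-D3(BJ)/def2-SVP, gives a barrier in electronic energy above the reactant at its lowest located minimum in the gas phase of 32.2 kcal/mol at B3LYP-D3(BJ)/def2-SVP, 32.0 kcal/mol at B3LYP/6-31G(d), 34.1 kcal/mol at PBE0-D3(BJ)/def2-TZVP, 38.4 kcal/mol at ωB97M-V/def2-TZVP and 39.5 kcal/mol at ωB97X-D/def2-SVP.

Now the two sides of the drawn equation, with the reactant on the left and the two separated molecules on the right. What energy lies between them at each of these levels? The geometry's own level comes out with a reaction energy of 17.3 kcal/mol between the separate, relaxed molecules of the two sides, in electronic energy at B3LYP-D3(BJ)/def2-SVP in the gas phase. Beside it stands a reaction energy of 10.1 kcal/mol between the separate, relaxed molecules of the two sides, in electronic energy at B3LYP/6-31G(d)//B3LYP-D3(BJ)/def2-SVP in the gas phase. The second level of the series brings a reaction energy of 16.1 kcal/mol between the separate, relaxed molecules of the two sides, in electronic energy at PBE0-D3(BJ)/def2-TZVP//B3LYP-D3(BJ)/def2-SVP in the gas phase. The last pair gives a reaction energy of 13.6 kcal/mol between the separate, relaxed molecules of the two sides, in electronic energy at ωB97M-V/def2-TZVP//B3LYP-D3(BJ)/def2-SVP in the gas phase, and a reaction energy of 20.6 kcal/mol between the separate, relaxed molecules of the two sides, in electronic energy at ωB97X-D/def2-SVP//B3LYP-D3(BJ)/def2-SVP in the gas phase.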